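`C[C:5](=O)[O:6]/[C:2](C)=[CH:7]\[C:1](c1ccc(C#N)cc1)=[O:8]`

The bond to make is O8-C5 and the bond to break is O6-C5, in the step `C[C:5](=O)[O:6]/[C:2](C)=[CH:7]\[C:1](c1ccc(C#N)cc1)=[O:8]>>C[C:5](=O)[O:8]/[C:1](c1ccc(C#N)cc1)=[CH:7]\[C:2](C)=[O:6]`. C5 is the carbonyl carbon of the acetyl group. It keeps its methyl group and its own carbonyl oxygen on both sides of the arrow, and it exchanges one oxygen partner for another.

Which oxygens are these? In the reactant, O6 is the ester oxygen, joined to C5 and to C2, and O8 is the ketone oxygen on C1. Three carbons lie between them: C2, C7 and C1, with C7 bearing a hydrogen. As drawn, O6 and C1 stand on the same side of the C7-C2 double bond. The acetyl group leaves one oxygen and arrives on the other within a single molecule, and no second molecule takes part.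

What happens to the backbone? O6 gives up its bond to C5, and C2-O6 rises to a double bond, which makes C2 a ketone carbon bearing its methyl group. O8 takes up the acetyl group, and O8-C1 drops to a single bond. Between these two ends, C7-C2 drops to a single bond and C1-C7 rises to a double bond.

Is the product the same compound again? The two ends of the backbone differ: C2 carries a methyl group, while C1 carries a six-carbon ring with the cyano group para to C1. The cyano group takes part in none of the bond changes. The product `C[C:2](=[O:6])/[CH:7]=[C:1](\[O:8][C:5](C)=O)c1ccc(C#N)cc1` is therefore a different compound, again an enol ester with a ketone at the other end, and the roles of C1 and C2 are exchanged. As drawn, O8 and C2 stand on the same side of the C1-C7 double bond.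

How high is the saddle point between these two structures?

Each number in a solvent rests on single points at the gas-phase geometries, in electronic energy at B3LYP-D3(BJ)/def2-SVP, and is set against the gas phase; the barrier is counted from the minimum at the reactant end of the path; up to 0.5 kcal/mol counts as about the same.

For the transfer of C5 from O6 to O8 the calculation gives a barrier of 12.1 kcal/mol in the gas phase.

In the conductor-like model acetonitrile raises the barrier by 0.3 kcal/mol and toluene raises it by 0.2 kcal/mol: both count as about the same as in the gas phase.

In SMD acetonitrile lowers the barrier by 0.1 kcal/mol and toluene lowers it by 0.2 kcal/mol: both count as about the same as in the gas phase.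

For each solvent the two continuum models, the conductor-like one and SMD, give barriers within 0.5 kcal/mol of each other.

Charges are IAO charges.

The labelled atoms are C5 of the acetyl group, the oxygens O6 and O8, and the backbone carbons C2, C7 and C1; at them O8-C5 forms, O6-C5 breaks, C1-C7 and C2-O6 rise to double bonds, and O8-C1 and C7-C2 drop to single bonds.

At the transition state the labelled atoms bear 0.12 e more charge, signs aside, than at the reactant end of the path.

In every 100 steps computed alike whose labelled atoms bear over 0.10 e more charge, signs aside, at the transition state, acetonitrile in the conductor-like model lowers the barrier in 62, raises it in 17 and leaves it about the same in 21: this step belongs to the 21 with about the same barrier; in SMD acetonitrile leaves this step's barrier about the same.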